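`[Ni:6]([Br:2])([CH2:1][CH2:5]c1cc(CCCCCC(N2C(OCC2)=O)=O)ccc1O)<-[P:3](C)(C)C`

The groups next to the metal come first: C1 of an alkyl arm is bonded to Ni6, and the neighbouring C5 carries a phenol ring. That ring holds its hydroxy group on the carbon next to the one bonded to C5, and an acyl chain of methylene groups leads from the ring to the nitrogen of an oxazolidinone. The step, with the alkene complex as its end, reads as follows: `[Ni:6]([Br:2])([CH2:1][CH2:5]c1cc(CCCCCC(N2C(OCC2)=O)=O)ccc1O)<-[P:3](C)(C)C>>[NiH:6]<-1(<-[P:3](C)(C)C)([Br:2])<-[CH2:1]=[CH:5]1c1cc(ccc1O)CCCCCC(N1CCOC1=O)=O`. In the starting complex Ni6 bears trimethylphosphine and bromide. The step is a beta-hydride elimination at nickel. As drawn, Ni6-H5 forms while C5-H5 breaks; C5 joins Ni6 as part of the bound alkene. The neural network potential OrbMol v2 produced both energies and geometries. The drawing leaves it out, but at the start H5 and C5 are already held by Ni6, an agostic contact.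

The forecaster was given the structures, the type of step, the method and a remark on the start, and no number. The forecaster read the nickel as a divalent, electron-poor centre with only three true ligands, and took the start to lie already well along the path from alkyl to hydride. Little reorganisation seemed necessary, with H5 only having to slide onto the metal while C1-C5 gained alkene character. The alkyl carbon and the phosphine, both strong donors, were judged to work against each other on the metal, an uneasy arrangement that ought to lift the start and favour loss of alkyl character at C1. Bromide, a weak donor whose lone pairs also softened the demand for electrons at nickel, was thought to leave room for a firm bond between the metal and the hydride. The forecaster judged the aryl ring on C5 helpful, since the developing alkene was conjugated with it and the electron-rich ring could support partial positive charge at C5 in the saddle point, although it reasoned that the same donation might strengthen the agostic start a little. It dismissed the remote acyl chain as a spectator, apart from small conformational effects. From the short metal-hydrogen bonds in the first row and the ease of agostic-to-hydride transfers on nickel, it then expected a low barrier and a saddle point with Ni6-H5 already almost at the length of the finished hydride.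

The contacts around the nickel open the account of the geometry. In the first minimum Ni6-C5 reads 2.13 Å. C5-H5 is 1.22 Å in the first minimum. Ni6-C1 is 1.88 Å in the first minimum and 2.01 Å at the saddle point, and C1-C5 is 1.47 Å in the first minimum, 1.39 Å at the saddle and 1.36 Å in the second minimum. The ligands that stay on the nickel give the next pair of distances. Ni6-P3 moves from 2.25 Å in the first minimum to 2.18 Å at the transition state and to 2.13 Å in the second minimum, and Ni6-Br2 passes from 2.31 Å in the first minimum to 2.36 Å in the transition state and to 2.38 Å in the second minimum. The moving hydrogen comes last among the distances. In the first minimum Ni6-H5 is 1.62 Å, at the transition state 1.44 Å, in the second minimum 1.44 Å. The guess for Ni6-H5 at the transition state, 1.47 Å, proved 0.03 Å too long. No length is given for C5-H5 at the saddle, where the method is less certain. On Ni6, C1 lies opposite P3 at the start and the former H5 opposite Br2 at the end; forms with the ligands rearranged were not examined. All three points were computed with paired spins, as a singlet. OrbMol v2 imitates ωB97M-V/def2-TZVPD, and a small network trained at that level on like steps corrected the electronic energies. Zero-point energy is missing from the electronic energies, while a hydrogen moves in this step. Counting starts at the first minimum, with gas-phase electronic energy. The path over the saddle point has a 1.2 kcal/mol barrier. The path was followed from one starting conformer. For the barrier the forecast stood at 8.0 kcal/mol, 6.8 kcal/mol too high. Counting zero-point energy, less than one kcal/mol is left of the forward barrier. The end minus the start comes to -0.5 kcal/mol, and the two count as level. In one direction, forward or back, the barrier is near the error of the method. The other steps of the cycle were not computed.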